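`c1cc([C:4]2([C:9](=[O:3])[N-:5][Cl:6])CCC2)ccn1`

What happens to the bonds around N5 when this anion becomes the isocyanate, and how high is the barrier on the way?

A good way in is to read the drawing slowly, atom by atom. C4 is a carbon of a four-membered ring, and it holds two further groups: a pyridine ring and the carbonyl carbon C9. C9 is double-bonded to O3 and single-bonded to N5. N5 bears the negative charge and the chlorine Cl6, and it has no bond to C4 yet. So the nitrogen and the ring carbon stand one atom apart, with C9 between them.

Now set the two sides of the reaction against each other: `c1cc([C:4]2([C:9](=[O:3])[N-:5][Cl:6])CCC2)ccn1>>c1cc([C:4]2([N:5]=[C:9]=[O:3])CCC2)ccn1.[Cl-:6]`. As drawn, from left to right, this step is a Hofmann rearrangement of an N-haloamide anion to an isocyanate and a halide ion. On the right, N5 is bonded to C4, and C9 stands between N5 and O3 with two double bonds. Cl6 stands alone as the chloride ion. Reading the two sides, one bond forms and two break: C4-N5 forms, C4-C9 breaks and N5-Cl6 breaks. The group that moves from C9 to N5 is C4, with its four-membered ring and its pyridine ring. C9-N5 rises to a double bond. The drawing gives no timing for any of this, so we follow the computed path.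

Two conventions for what comes next. Unless the sentence names something else, read every energy as electronic energy at B3LYP-D3(BJ)/ma-def2-SVP (with p functions on hydrogen) in a conductor-like polarizable continuum model of water and every barrier as measured from the minimum at the reactant end of the path; the geometries were optimised in that medium too. By bond order is meant the Wiberg bond order in the IAO basis, by charge the IAO charge.

Now look at the distances around N5, taking C4-N5, C4-C9 and N5-Cl6 in turn. The point at 1% of the stretch of the path in which the bonds change has an electronic energy at B3LYP-D3(BJ)/ma-def2-SVP (with p functions on hydrogen) in a conductor-like polarizable continuum model of water of 4.4 kcal/mol above the minimum at the reactant end of the path, with 2.38 Å for C4-N5 (bond order 0.03), 1.60 Å for C4-C9 (0.83), 1.97 Å for N5-Cl6 (0.83).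

Where does the transition state lie? The transition state lies at 32% of the stretch of the path in which the bonds change. Judged by how far the bond changes have come at the transition state, 42% on average (under 40% early, over 60% late), the transition state is central; the per cent of the stretch says where it lies on the way, which is another measure.

How high is that pass? The calculation arrives at a barrier of 14.1 kcal/mol above the minimum at the reactant end of the path, in electronic energy at B3LYP-D3(BJ)/ma-def2-SVP (with p functions on hydrogen) in a conductor-like polarizable continuum model of water. Set beside it stands a barrier of 22.3 kcal/mol above the minimum at the reactant end of the path, in electronic energy at ωB97M-V/def2-TZVP//B3LYP-D3(BJ)/ma-def2-SVP (with p functions on hydrogen) in a conductor-like polarizable continuum model of water.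

Do the three bonds change together or one after the other? Along the path C4-N5 lags behind N5-Cl6, and along the path C4-N5 lags behind C4-C9. Along the path the bonds change in one stage. Bond by bond, N5-Cl6 reaches half of its change at 27% of the stretch of the path in which the bonds change, C4-C9 reaches half of its change at 37% of that stretch and C4-N5 reaches half of its change at 56% of that stretch.

Return now to C4-N5, C4-C9 and N5-Cl6. The point at 76% of the stretch of the path in which the bonds change has an electronic energy at B3LYP-D3(BJ)/ma-def2-SVP (with p functions on hydrogen) in a conductor-like polarizable continuum model of water of 17.2 kcal/mol below the minimum at the reactant end of the path, with 1.69 Å for C4-N5 (bond order 0.72), 2.12 Å for C4-C9 (0.10), 2.93 Å for N5-Cl6 (0.01).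

The path goes on beyond the point at 76% of that stretch: the energy there is still 27.7 kcal/mol above the minimum at the product end of the path. For the whole step the calculation has a reaction energy that comes to -44.9 kcal/mol between the minima at the two ends of the path, in electronic energy at B3LYP-D3(BJ)/ma-def2-SVP (with p functions on hydrogen) in a conductor-like polarizable continuum model of water. B3LYP-D3(BJ)/ma-def2-SVP puts this step's reaction energy too low: on the same geometries ωB97M-V/def2-TZVP gives -37.6 kcal/mol.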